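`C/[N:9]=[N+:3](\C)[N-:8]C(=O)C(F)(F)F.c1coc([C:4]#[CH:5])n1`

Five atoms, N9, N3, N8, C4 and C5, make up the ring in which the bonds change at the saddle point of this step: `C/[N:9]=[N+:3](\C)[N-:8]C(=O)C(F)(F)F.c1coc([C:4]#[CH:5])n1>>C[N:9]1[N:3](C)[N:8](C(=O)C(F)(F)F)[C:4](c2ncco2)=[CH:5]1`. As drawn, from left to right, this step is a 1,3-dipolar cycloaddition of an azimine to an alkyne.

What can be read off the structures? N9 carries a methyl group and is doubly bonded to N3, which carries the second methyl group and the positive formal charge. N8 carries the negative formal charge and the trifluoroacetyl group. C4 is the alkyne carbon bearing the ring of oxygen and nitrogen, and C5 bears the hydrogen. N9-C5 forms and N8-C4 forms. C4-C5, drawn triple in the alkyne, stands double in the product, and N9-N3, drawn double, stands single.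

The saddle point and the minima on both sides were optimised at B3LYP-D3(BJ)/def2-SVP in gas phase. Every other level here is a single point on those optimised structures. What has to be known? How high is the barrier, and how far does that number differ from level to level? Barriers are counted from the separated molecules; unless something else is named they are given in electronic energy, in the gas phase, at B3LYP-D3(BJ)/def2-SVP.

The optimisation itself comes with a barrier of 5.7 kcal/mol in electronic energy above the separated molecules at B3LYP-D3(BJ)/def2-SVP in the gas phase. The first single point reports a barrier of 14.2 kcal/mol in electronic energy above the separated molecules at B3LYP/6-31G(d)//B3LYP-D3(BJ)/def2-SVP in the gas phase. The second reports a barrier of 5.3 kcal/mol in electronic energy above the separated molecules at B3LYP-D3(BJ)/6-31G(d)//B3LYP-D3(BJ)/def2-SVP in the gas phase. What does a change of basis set bring? The calculation has a barrier of 11.4 kcal/mol in electronic energy above the separated molecules at B3LYP-D3(BJ)/def2-TZVP//B3LYP-D3(BJ)/def2-SVP in the gas phase. And a change of functional? The answer is a barrier of 4.7 kcal/mol in electronic energy above the separated molecules at PBE0-D3(BJ)/def2-SVP//B3LYP-D3(BJ)/def2-SVP in the gas phase. One single point remains, with a barrier of 12.1 kcal/mol in electronic energy above the separated molecules at ωB97M-V/def2-TZVP//B3LYP-D3(BJ)/def2-SVP in the gas phase.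

What separates the two sides of the step? The optimisation level has a -66.9 kcal/mol reaction energy in electronic energy between the separate, relaxed molecules of the two sides at B3LYP-D3(BJ)/def2-SVP in the gas phase. The first single point has a -57.0 kcal/mol reaction energy in electronic energy between the separate, relaxed molecules of the two sides at B3LYP/6-31G(d)//B3LYP-D3(BJ)/def2-SVP in the gas phase. The second has a -65.5 kcal/mol reaction energy in electronic energy between the separate, relaxed molecules of the two sides at B3LYP-D3(BJ)/6-31G(d)//B3LYP-D3(BJ)/def2-SVP in the gas phase. Then comes a -55.3 kcal/mol reaction energy in electronic energy between the separate, relaxed molecules of the two sides at B3LYP-D3(BJ)/def2-TZVP//B3LYP-D3(BJ)/def2-SVP in the gas phase. The next entry is a -75.3 kcal/mol reaction energy in electronic energy between the separate, relaxed molecules of the two sides at PBE0-D3(BJ)/def2-SVP//B3LYP-D3(BJ)/def2-SVP in the gas phase. The remaining one is a -64.0 kcal/mol reaction energy in electronic energy between the separate, relaxed molecules of the two sides at ωB97M-V/def2-TZVP//B3LYP-D3(BJ)/def2-SVP in the gas phase.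

How large is each difference in the barrier, then, taken one level at a time? Beginning in the same order, going from B3LYP-D3(BJ)/def2-SVP to B3LYP/6-31G(d)//B3LYP-D3(BJ)/def2-SVP, in electronic energy in the gas phase, raises the barrier, counted from the separated molecules, by 8.5 kcal/mol. Next, going from B3LYP-D3(BJ)/def2-SVP to B3LYP-D3(BJ)/6-31G(d)//B3LYP-D3(BJ)/def2-SVP, in electronic energy in the gas phase, moves the barrier, counted from the separated molecules, by 0.4 kcal/mol, which counts as about the same. For the change of basis set, going from B3LYP-D3(BJ)/def2-SVP to B3LYP-D3(BJ)/def2-TZVP//B3LYP-D3(BJ)/def2-SVP, in electronic energy in the gas phase, raises the barrier, counted from the separated molecules, by 5.7 kcal/mol. For the change of functional, going from B3LYP-D3(BJ)/def2-SVP to PBE0-D3(BJ)/def2-SVP//B3LYP-D3(BJ)/def2-SVP, in electronic energy in the gas phase, moves the barrier, counted from the separated molecules, by 1.0 kcal/mol, which counts as about the same. Finally, going from B3LYP-D3(BJ)/def2-SVP to ωB97M-V/def2-TZVP//B3LYP-D3(BJ)/def2-SVP, in electronic energy in the gas phase, raises the barrier, counted from the separated molecules, by 6.4 kcal/mol.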